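A: How far does the barrier of this step differ from one level of theory to another?

B: Let's take it slowly, and begin with the drawing: `CC/[CH:9]=[N+:4](/C)[O-:7].C[C:5](C)=[CH:6][N+](=O)[O-]>>CC[C@H:9]1[N:4](C)[O:7][C:5](C)(C)[C@H:6]1[N+](=O)[O-]`. On the left, C9 carries an ethyl group and one hydrogen and is double-bonded to N4. N4 carries a methyl group and the formal positive charge, and O7, attached to N4, carries the formal negative charge. In the partner molecule, C5 carries two methyl groups, C6 carries the nitro group and one hydrogen, and these two carbons are double-bonded to each other. On the right, two new bonds stand: C9-C6 and O7-C5. C9-N4 drops to a single bond, C6-C5 drops to a single bond, and the formal charges on N4 and O7 are gone. The product holds a five-membered ring, with the nitro group on C6 and the two methyl groups on C5. The step drawn here, read from left to right, is a 1,3-dipolar cycloaddition of a nitrone to an alkene.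

The transition state between the two sides has the exo shape, with the nitro group as the reference group. That saddle point and the minima on both sides were optimised at B3LYP-D3(BJ)/def2-SVP, and every other level is a single point on those geometries. The level is B3LYP-D3(BJ)/def2-SVP in the gas phase, the energies are given in electronic energy and a barrier is counted from the separated molecules, unless something else is named. What does each change of level do to the barrier of this one saddle point? And how high does the barrier stand at each level?

Begin with the level that keeps the same basis set: in electronic energy in the gas phase, the change from B3LYP-D3(BJ)/def2-SVP to B3LYP/def2-SVP//B3LYP-D3(BJ)/def2-SVP raises the barrier, counted from the separated molecules, by 10.8 kcal/mol. The level with the other basis set comes next: in electronic energy in the gas phase, the change from B3LYP-D3(BJ)/def2-SVP to B3LYP-D3(BJ)/def2-TZVP//B3LYP-D3(BJ)/def2-SVP raises the barrier, counted from the separated molecules, by 6.3 kcal/mol. Now turn to a different functional as well: in electronic energy in the gas phase, the change from B3LYP-D3(BJ)/def2-SVP to PBE0-D3(BJ)/def2-TZVP//B3LYP-D3(BJ)/def2-SVP raises the barrier, counted from the separated molecules, by 4.5 kcal/mol. The last change of the round brings in one more functional: in electronic energy in the gas phase, the change from B3LYP-D3(BJ)/def2-SVP to ωB97X-D/def2-TZVP//B3LYP-D3(BJ)/def2-SVP raises the barrier, counted from the separated molecules, by 7.9 kcal/mol.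

With the shifts in hand, take the heights in the same order: the barrier in electronic energy above the separated molecules in the gas phase, always with the saddle point and the minima on both sides as optimised at B3LYP-D3(BJ)/def2-SVP, comes to 5.2 kcal/mol at B3LYP-D3(BJ)/def2-SVP, 16.0 kcal/mol at B3LYP/def2-SVP, 11.5 kcal/mol at B3LYP-D3(BJ)/def2-TZVP, 9.7 kcal/mol at PBE0-D3(BJ)/def2-TZVP and 13.1 kcal/mol at ωB97X-D/def2-TZVP.

What about the two ends of the step? For the energy between them, the calculation has a reaction energy that comes to -28.5 kcal/mol between the separate, relaxed molecules of the two sides, in electronic energy at B3LYP-D3(BJ)/def2-SVP in the gas phase. Beside it stands a reaction energy that comes to -19.1 kcal/mol between the separate, relaxed molecules of the two sides, in electronic energy at B3LYP/def2-SVP//B3LYP-D3(BJ)/def2-SVP in the gas phase. With the other basis set comes a reaction energy that comes to -20.5 kcal/mol between the separate, relaxed molecules of the two sides, in electronic energy at B3LYP-D3(BJ)/def2-TZVP//B3LYP-D3(BJ)/def2-SVP in the gas phase. The next entry is a reaction energy that comes to -29.0 kcal/mol between the separate, relaxed molecules of the two sides, in electronic energy at PBE0-D3(BJ)/def2-TZVP//B3LYP-D3(BJ)/def2-SVP in the gas phase. The round ends with a reaction energy that comes to -28.6 kcal/mol between the separate, relaxed molecules of the two sides, in electronic energy at ωB97X-D/def2-TZVP//B3LYP-D3(BJ)/def2-SVP in the gas phase.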